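In `CCC[C:6]([N-:7][N+:5]#[C:3]C)=[O:1]>>CCC[c:6]1[n:7][n:5][c:3](C)[o:1]1`, a methyl group sits on C3 and a propyl group on C6, the carbon of a carbonyl group whose oxygen is O1. The reactant is an open chain with two formal charges: C3 is triply bonded to N5, which carries the positive charge, N5 is bonded to N7, which carries the negative charge, and N7 is bonded to C6. One bond forms and none breaks: the carbonyl oxygen O1 joins C3, and the new bond C3-O1 closes the chain. In the same step C3-N5 drops from a triple to a double bond, C6-O1 drops to a single bond, and N7-C6 rises to a double bond. The product has no formal charges and holds a new five-membered ring of one oxygen, two nitrogens and two carbons. For this reaction's class there is a card (the numbers of one class's reactions, counted together), made from 30 reactions that we computed ourselves; as drawn, each is a ring closure of an N-acyl nitrile imine to a 1,3,4-oxadiazole; they all start from a nitrile imine whose nitrile carbon bears a carbon group and whose end nitrogen bears an acyl group, an alkoxycarbonyl group or a carbonyl group with a group bound through sulfur. The level is ωB97M-V/def2-TZVP//B3LYP-D3(BJ)/def2-SVP in the gas phase, the energies are electronic, and a barrier counts from the minimum at the reactant end of the path. On the card the middle eight tenths of the barriers run from 4.3 kcal/mol to 5.7 kcal/mol, around a median of 4.9 kcal/mol. For a member left out, the estimate by the others' median lies 0.6 kcal/mol from its calculated barrier on the mean; it comes within two kcal/mol for 93% of the members. The estimate for this reaction is 4.9 kcal/mol: the median of the members beside it. The barrier that the calculation finds for this reaction is 4.5 kcal/mol. The range of eight in ten of the card's barriers has this one inside it. The estimate missed by 0.4 kcal/mol, too high; that is smaller than the card's mean error of 0.6 kcal/mol. At the saddle point, for C3-O1 eight of ten of the card's reactions have 2.26 Å to 2.33 Å, the card estimates 2.32 Å, and the calculation gives 2.33 Å.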